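`C[CH2:9][OH:6].COC(C[C:7](C)=[O:8])OC>>C[CH:9]=[O:6].COC(C[C@H:7](C)[OH:8])OC`

`C[CH2:9][OH:6].COC(=O)OC[C:7](C)=[O:8]>>C[CH:9]=[O:6].COC(=O)OC[C@H:7](C)[OH:8]`

One class holds both reactions shown: taken from left to right as drawn, either one is an uncatalysed transfer of two hydrogens from an alcohol to a carbonyl group.

One group separates the two ketones. The dimethoxymethyl member has a carbon with two methoxy groups on it, and the methoxycarbonyloxy member has a carbonate unit, bound through an oxygen and capped with a methoxy group. On the left-hand side of each reaction stand ethanol and that ketone, whose carbonyl carbon is C7 and whose carbonyl oxygen is O8. On the right-hand side stand acetaldehyde and the secondary alcohol made from the ketone. Two bonds are new on the right: H9-C7 forms at the carbon and H6-O8 forms at the oxygen. Two are gone, both from ethanol: H9-C9 breaks and O6-H6 breaks. C9-O6 rises to a double bond, the carbonyl of acetaldehyde, and C7-O8 drops to a single bond, the one to the hydroxyl oxygen of the alcohol. The changed group sits on a methylene carbon bonded to C7, on the left and on the right alike. It stands on no atom whose bonds change but on a neighbour of one: the methylene carbon lies between it and C7, which puts the group two bonds from C7.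

Either member's reaction energy is a difference between the separate, relaxed molecules of the two sides: right-hand side less left-hand side; only the level changes; the reaction energies stay electronic and in the gas phase; the structures of reactants and products were optimised once, at B3LYP-D3(BJ)/def2-SVP, and both levels use them; lower means further towards the negative; at 1.0 kcal/mol or less apart, two reaction energies are too close to call.

Taken at B3LYP/def2-SVP, the reaction energy is 1.0 kcal/mol in the dimethoxymethyl member's case and -0.8 kcal/mol in the methoxycarbonyloxy member's, so that the methoxycarbonyloxy member lies 1.8 kcal/mol lower.

At B3LYP-D3(BJ)/def2-SVP the reaction energy of the dimethoxymethyl member is 0.6 kcal/mol and that of the methoxycarbonyloxy member -1.1 kcal/mol; the difference comes to 1.7 kcal/mol, and the lower value belongs to the methoxycarbonyloxy member.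

The difference, the methoxycarbonyloxy member's reaction energy less the dimethoxymethyl member's, is what a formal exchange would cost or give: the methoxycarbonyloxy member's reaction forwards together with the dimethoxymethyl member's backwards.

On going from B3LYP/def2-SVP to B3LYP-D3(BJ)/def2-SVP the reaction energy of the dimethoxymethyl member shifts by -0.4 kcal/mol, the one of the methoxycarbonyloxy member by -0.3 kcal/mol; with its sign, the difference is -1.8 kcal/mol before and -1.7 kcal/mol after the change, 0.1 kcal/mol apart.

For this class the count runs over 249 pairs, which draw on 225 reactions: by size, reaction energies shift by 0.6 kcal/mol in the median and differences change by 0.2 kcal/mol; eight in ten differences change by no more than 0.4 kcal/mol; 162 pairs can be ranked at B3LYP/def2-SVP, and at B3LYP-D3(BJ)/def2-SVP the ranking is unchanged in 152, reversed in none and lost, as too close, in 10; that count includes this pair.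

In the case of one more pair from this class, the difference at B3LYP-D3(BJ)/def2-SVP can be put equal to the one at B3LYP/def2-SVP, a rule that is off by 0.4 kcal/mol or less eight times out of ten; the lower member stays the lower in 152 of 162 pairs that can be ranked; the 0.2 kcal/mol of a difference compares with 0.6 kcal/mol for a reaction energy on its own: at least double; agreement between the two settings is counted; the accuracy of either level is a separate matter.

This pair's own difference changes by 0.1 kcal/mol between the two settings, within the rule's 0.4 kcal/mol; at B3LYP/def2-SVP as at B3LYP-D3(BJ)/def2-SVP, the lower reaction energy belongs to the methoxycarbonyloxy member.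

How often such an estimate holds was counted on some computed cases of the class; for further cases it may hold less often.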